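In `CC(=O)[N-:7]/[N+:4](C)=[N:6]/C1CC1`, N7 carries the acetyl group and the formal negative charge. N4 stands in the middle of the chain of three nitrogen atoms; it carries a methyl group and the formal positive charge, and it is joined to N6 by a double bond. N6 bears the cyclopropyl group. In `C[CH:2]=[CH2:5]`, C2 bears a methyl group and one hydrogen, while C5 is a methylene end, joined to C2 by a double bond.

The two join into `CC(=O)[N:7]1[N:4](C)[N:6](C2CC2)[CH2:5][C@@H:2]1C`. As drawn, from left to right, this step is a 1,3-dipolar cycloaddition of an azimine to an alkene.

Two bonds form: N6-C5 and N7-C2. The cyclopropyl-bearing N6 is thus tied to the methylene carbon, and the acetyl-bearing N7 to the carbon that carries the methyl group. N6-N4 drops to a single bond, and C5-C2 drops to a single bond. The product holds a five-membered ring with three nitrogen atoms in a row. The methyl group on N4 stays in place, and the formal charges of N7 and N4 are gone. C2 is a stereocentre as drawn. The transition state of this path has the exo shape. Left open by the drawings are the height of the barrier and the place of the transition state on the path.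

For everything below, barriers are counted from the complex of the two partners; unless something else is named they are given in electronic energy, in the gas phase, at B3LYP-D3(BJ)/def2-SVP. For the bonds, bond orders are Wiberg bond orders in the IAO basis.

The atoms to watch are N6 and C5 on one side of the forming ring, N7 and C2 on the other. 3% into the stretch of the path in which the bonds change, the electronic energy at B3LYP-D3(BJ)/def2-SVP in the gas phase stands at 6.1 kcal/mol above the complex of the two partners; N6-C5 is 2.68 Å long (bond order 0.06), N7-C2 is 2.64 Å long (0.05).

How high is the barrier? The calculation finds a barrier of 14.6 kcal/mol in electronic energy above the complex of the two partners at B3LYP-D3(BJ)/def2-SVP in the gas phase. Beside it stands a barrier of 18.8 kcal/mol in electronic energy above the complex of the two partners at ωB97M-V/def2-TZVP//B3LYP-D3(BJ)/def2-SVP in the gas phase.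

Where does the transition state lie? The transition state lies at 53% of the stretch of the path in which the bonds change.

How far have the bond changes come at that point? Judged by how far the bond changes have come, the transition state is early. The path has a single stage.

Turn again to N6-C5 and N7-C2, the two new bonds of the ring. 97% into the stretch of the path in which the bonds change, the electronic energy at B3LYP-D3(BJ)/def2-SVP in the gas phase stands at 17.0 kcal/mol below the complex of the two partners; N6-C5 is 1.52 Å long (bond order 0.96), N7-C2 is 1.67 Å long (0.86). The point at 97% of that stretch is not the path's end: its energy stands 12.4 kcal/mol above the minimum at the product end of the path. The step as a whole has a -29.4 kcal/mol reaction energy in electronic energy between the minima at the two ends of the path at B3LYP-D3(BJ)/def2-SVP in the gas phase.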